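The task is to follow the step `N#C[C:3]1=[C:2](c2c(F)c(F)c(F)c(F)c2F)[C@H:6]2O[C@@H:9]1[CH:4]=[CH:1]2>>N#C[c:3]1[c:2](-c2c(F)c(F)c(F)c(F)c2F)[cH:6]o[cH:9]1.[CH:1]#[CH:4]` along its path, to place its transition state and to give the height of its barrier.

On the left, C2 carries the pentafluorophenyl group and C3 the cyano group, and a double bond joins C2 to C3. C6 stands next to C2 and C9 next to C3; these two bridgehead carbons are each bonded to the bridging oxygen. C6 is also bonded to C1 and C9 to C4, and C1 and C4 are joined by another double bond, with one hydrogen on each.

On the right stand two molecules. The furan has a five-membered ring of four carbons and one oxygen. The other molecule is the alkyne, with two carbons and two hydrogens. C2, C3, C6, C9 and the oxygen become the ring atoms of the furan, and C1 and C4 become the two carbons of the alkyne. The cyano group stays on C3 and the pentafluorophenyl group stays on C2.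

Two bonds break, C6-C1 and C9-C4. Reading the drawings, C2-C3 drops to a single bond, C6-C2 rises to a double bond, C3-C9 rises to a double bond, and C1-C4 rises to a triple bond. The oxygen stays bonded to C6 and C9 on both sides.

The step drawn here, read from left to right, is a retro-Diels-Alder loss of an alkyne from a 7-oxanorbornadiene to a furan.

Along the path the bonds change in one stage.

Two things are open: where the transition state lies, and how high it stands. Throughout, energies are given in electronic energy at B3LYP-D3(BJ)/def2-SVP in the gas phase, unless something else is named, and a barrier is counted from the minimum at the reactant end of the path, and charges are IAO charges and bond orders are Wiberg bond orders in the IAO basis.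

Take C6-C1 and C9-C4: at 24% of the stretch of the path in which the bonds change the electronic energy at B3LYP-D3(BJ)/def2-SVP in the gas phase is 23.8 kcal/mol above the minimum at the reactant end of the path, with C6-C1 at 1.91 Å (bond order 0.74), C9-C4 at 1.82 Å (0.78).

Where does the transition state lie? The transition state lies at 53% of the stretch of the path in which the bonds change, and judged by how far the bond changes have come, the transition state is late.

How high does it stand? The calculation gives a barrier of 38.6 kcal/mol in electronic energy above the minimum at the reactant end of the path at B3LYP-D3(BJ)/def2-SVP in the gas phase. Beside it stands a barrier of 42.2 kcal/mol in electronic energy above the minimum at the reactant end of the path at ωB97M-V/def2-TZVP//B3LYP-D3(BJ)/def2-SVP in the gas phase.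

On the other side of the transition state, the atoms to look at are the same four, C6, C1, C9 and C4: at 96% of the stretch of the path in which the bonds change the electronic energy at B3LYP-D3(BJ)/def2-SVP in the gas phase is 24.0 kcal/mol above the minimum at the reactant end of the path, with C6-C1 at 2.61 Å (bond order 0.05), C9-C4 at 2.57 Å (0.06).

At 96% of that stretch the path is not yet at its end: the energy there lies 11.1 kcal/mol above the minimum at the product end of the path. The step carries a reaction energy of 12.9 kcal/mol in electronic energy between the minima at the two ends of the path at B3LYP-D3(BJ)/def2-SVP in the gas phase.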